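The forecaster's first thought on seeing `C[C:9](C)=[C:5](C)C[C:6](=O)[OH:1]` and `C[C:5]1([OH:1])C[C:6](=O)[C:9]1(C)C` was that this step should be hard to bring about. Look at what the drawn structures ask for, and you will see where that thought began. The acid group and the alkene sit in one molecule, linked through a single methylene carbon. The hydroxyl oxygen O1 must leave the carbonyl carbon C6, so C6-O1 breaks. O1 attaches to the alkene carbon C5, so C5-O1 forms. The other alkene carbon, C9, bonds to C6, so C6-C9 forms. C5-C9 drops to a single bond. What comes out is a four-membered carbon ring with a ketone and a tertiary alcohol on it.

How did the reasoning go from there? The forecaster reasoned that the acyl bond to the hydroxyl group is a strong one to give up. It reasoned that the alkene's pi bond would have to be disrupted completely. A four-centre exchange of this sort, the forecaster thought, gets no special stabilisation from its cyclic array of orbitals. The barrier was therefore expected to be very high. The methyl groups on both alkene carbons were expected to press on the forming bonds and add to the cost. The forecaster argued that the remaining carbonyl oxygen would keep C6 electrophilic and help C9 approach, but that this help could not outweigh the penalty of the geometry.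

And where on the path would the saddle point lie? The forecaster assumed that the product would lie well above the reactant. A transition state close to the product was expected for that reason, with the new bonds partly made. The forecaster pictured C5-O1 as the tighter of the two new contacts and C6-C9 as the wider.

Now turn to the calculation, geometry first. At the saddle point the reacting atoms form a ring of four atoms. What is the carbon-carbon contact there? The optimised structure has C6-C9 at 1.78 Å at the transition state. The forecast of 2.02 Å for C6-C9 is 0.24 Å longer than the calculated value. And the oxygen's new contact? The same structure shows C5-O1 at 2.03 Å. On this distance, the forecast of 1.90 Å for C5-O1 is 0.13 Å shorter than the calculated value and counts as a hit. But the guess that C5-O1 would be the tighter of the two new contacts does not hold: C6-C9 is the shorter. For the bond being given up, you find C6-O1 at 1.35 Å at the reactant end of the path and then C6-O1 at 1.65 Å at the transition state.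

How high is the climb? A word on conventions: the level is B3LYP-D3(BJ)/def2-SVP in the gas phase and the energies are given in electronic energy, unless something else is named; a barrier is counted from the minimum at the reactant end of the path. Computed for this step is a barrier of 92.3 kcal/mol in electronic energy above the minimum at the reactant end of the path at B3LYP-D3(BJ)/def2-SVP in the gas phase. The blind forecast of 72.0 kcal/mol for the barrier in electronic energy above the minimum at the reactant end of the path at B3LYP-D3(BJ)/def2-SVP in the gas phase lies 20.3 kcal/mol under the calculated value. The two ends of the path are separated by a reaction energy of 21.8 kcal/mol in electronic energy between the minima at the two ends of the path at B3LYP-D3(BJ)/def2-SVP in the gas phase.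

How far have the bonds come at the top? Note that charges are IAO charges and bond orders are Wiberg bond orders in the IAO basis. Bond by bond, C6-C9 has covered 64% of the way to its product bond order at the transition state, and C5-O1 has covered 36% of the way to its product bond order. For the breaking bond, C6-O1 has covered 46% of the way to its product bond order. Averaged, the three forming and breaking bonds have made 49% of their change in bond order on average. As for the place of the saddle point on the path, the blind forecast that the transition state would be late does not hold: this is a central transition state.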